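Student: For the step `Fc1cccc(/[CH:2]=[S+:3]/[O-:9])c1.CS[CH:4]=[CH2:1]>>CS[C@@H:4]1[C@@H:2](c2cccc(F)c2)[S:3][O:9][CH2:1]1`, how high is the climb, and what does the saddle point look like?

Tutor: On seeing these structures the forecaster thought of polarity: the methylthio group should make C1 the electron-rich end of the alkene, and the oxygen should be the most nucleophilic end of the dipole. Before we follow that thought, let us read the drawing together, atom by atom, as you would on paper.

Partner A is `[O-:9]/[S+:3]=[CH:2]/c1cccc(F)c1`, which bears C2, S3 and O9, and partner B is `[CH2:1]=[CH:4]SC`, which bears C1 and C4. In partner A, C2 carries the fluorophenyl ring and one hydrogen and is doubly bonded to S3. S3 in turn carries O9, and the drawing puts a formal plus on the sulfur and a formal minus on the oxygen. In partner B, C4 carries the methylthio group and is doubly bonded to C1, a methylene end. As drawn, from left to right, this step is a 1,3-dipolar cycloaddition of a sulfine (a thiocarbonyl oxide) to an alkene. Two bonds form, C2-C4 and O9-C1, while C2-S3 and C4-C1 each drop to a single bond. The product is drawn as a ring of five atoms: C1, C4, C2, S3 and O9, in that sequence around the ring. The methylthio group stays on C4, and the fluorophenyl ring stays on C2. The transition state is exo, with the methylthio group as the reference group.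

Now follow that opening thought to its end. The forecaster reasoned that O9 should engage C1 ahead of C2 reaching C4. The forecaster expected O9-C1 to sit at a short forming distance and C2-C4 at a noticeably longer one. The forecaster judged that the transition state would be central despite that asymmetry. The forecaster reasoned that joining two molecules would cost translational and rotational freedom, and it expected a barrier raised by that loss.

Now to the calculation, one question at a time. How many stages should we draw? The path has a single stage.

Where do the forming bonds stand at the saddle point? On the carbon side, the optimised structure has C2-C4 measuring 2.32 Å at the transition state. The forecast of 2.50 Å for C2-C4 is 0.18 Å longer than the calculated value. At the oxygen end, the same structure has O9-C1 measuring 1.99 Å. The forecast of 2.05 Å for O9-C1 is 0.06 Å longer than the calculated value and counts as a hit. For a yardstick, take the finished ring, with C2-C4 measuring 1.56 Å at the product end of the path and O9-C1 measuring 1.42 Å.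

Lengths alone leave open how far the bonding has come, and bond orders speak to that. Charges are IAO charges and bond orders are Wiberg bond orders in the IAO basis, at B3LYP-D3(BJ)/def2-SVP. The saddle point has C2-C4 with a bond order of 0.33 at the transition state and O9-C1 with a bond order of 0.42. Among the bonds already present in the partners, it has C2-S3 with a bond order of 1.26, C4-C1 with a bond order of 1.46 and O9-S3 with a bond order of 1.09. Put as progress, C2-C4 stands at 34% of its change in bond order, and O9-C1 stands at 43% of its change in bond order. On average the two forming bonds stand at 38% of their change in bond order, and the calculation adds a synchronicity of 0.89 at the transition state. As to the look of the saddle point, the blind forecast that the transition state would be central does not hold: this is an early transition state.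

Which way does charge travel between the partners? Partner A has taken up 0.14 e of charge at the transition state, and partner B has given up 0.14 e of charge at the transition state. The orbitals of the separate partners come next. Partner A has the HOMO of partner A at -6.4 eV at B3LYP-D3(BJ)/def2-SVP and the LUMO of partner A at -2.8 eV at B3LYP-D3(BJ)/def2-SVP. Partner B has the HOMO of partner B at -5.9 eV at B3LYP-D3(BJ)/def2-SVP and the LUMO of partner B at 0.3 eV at B3LYP-D3(BJ)/def2-SVP. The gap from the HOMO of partner A to the LUMO of partner B at B3LYP-D3(BJ)/def2-SVP, 6.7 eV, is larger than the gap from the HOMO of partner B to the LUMO of partner A at B3LYP-D3(BJ)/def2-SVP, 3.0 eV.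

Now we can talk about energies. Here is the convention: what follows is free energy (harmonic, 1 atm) at ωB97M-V/def2-TZVP on geometries from B3LYP-D3(BJ)/def2-SVP in the gas phase wherever nothing else is named, with each barrier counted from the separated molecules. Bending each partner into shape has a price. The electronic distortion energy of partner A at B3LYP-D3(BJ)/def2-SVP in the gas phase, 13.9 kcal/mol, is larger than that of partner B, 8.8 kcal/mol. Once bent, the two partners meet with an electronic interaction energy of -13.2 kcal/mol between the two distorted partners at the transition state at B3LYP-D3(BJ)/def2-SVP in the gas phase. The saddle point, in these same terms, stands at a 9.4 kcal/mol barrier in electronic energy above the separated molecules at B3LYP-D3(BJ)/def2-SVP in the gas phase.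

What about a surrounding medium? Going from the gas phase to the SMD (solvation model based on density) continuum model of toluene at B3LYP-D3(BJ)/def2-SVP, in electronic energy, raises the barrier, counted from the separated molecules, by 1.5 kcal/mol. In the polar case, going from the gas phase to the SMD (solvation model based on density) continuum model of acetonitrile at B3LYP-D3(BJ)/def2-SVP, in electronic energy, raises the barrier, counted from the separated molecules, by 2.6 kcal/mol.

How does the whole step end up? The calculation has a reaction energy in free energy (harmonic, 1 atm) between the separate, relaxed molecules of the two sides at ωB97M-V/def2-TZVP//B3LYP-D3(BJ)/def2-SVP in the gas phase that comes to -15.2 kcal/mol.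

Last comes the height of the climb, the question you opened with. The barrier in free energy (harmonic, 1 atm) above the separated molecules in the gas phase, always with the saddle point and the minima on both sides as optimised at B3LYP-D3(BJ)/def2-SVP, comes to 24.2 kcal/mol at B3LYP-D3(BJ)/def2-SVP, 27.7 kcal/mol at M06-2X/6-31G(d), 36.3 kcal/mol at M06-2X/def2-TZVP, 39.3 kcal/mol at ωB97X-D/def2-TZVP and 36.3 kcal/mol at ωB97M-V/def2-TZVP. The blind forecast of 27.0 kcal/mol for the barrier in free energy (harmonic, 1 atm) above the separated molecules at ωB97M-V/def2-TZVP//B3LYP-D3(BJ)/def2-SVP in the gas phase lies 9.3 kcal/mol under the calculated value.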